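The forecaster had the structures, the bonds that change, the level and the medium. It had no number of the calculation. I start from the same drawing: `[CH:5]#[N+:6][O-:7].CC(=O)C1=CC(=O)[CH:9]=[CH:3]C1=O>>CC(=O)C1=CC(=O)[C@H:9]2[CH:5]=[N:6][O:7][C@H:3]2C1=O`. As drawn, from left to right, this step is a 1,3-dipolar cycloaddition of a nitrile oxide to an alkene. Partner A is `[CH:5]#[N+:6][O-:7]`, which bears C5, N6 and O7, and partner B is `CC(=O)C1=CC(=O)[CH:9]=[CH:3]C1=O`, which bears C3 and C9.

I read the atoms. Partner A is a chain of three atoms, C5, N6 and O7, with a carbon at one end and an oxygen at the other. Partner B is a six-membered ring. It carries two ring ketones and an acetyl group. C9 and C3 share a double bond, and each of them sits next to a ketone carbon. Two bonds form: C5-C9 and O7-C3. C9-C3 drops to a single bond, and C5-N6 drops from a triple to a double bond. The product gains a five-membered ring.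

Now the forecast. The forecaster reasoned that this double bond would be strongly electron-poor. It reasoned that the two ketones and the acetyl group would all draw electrons from it. It expected partner A to react mainly through its carbon end. It mistakenly thought O7 would be the poorer donor, though in a nitrile oxide the oxygen is the nucleophilic end. The forecaster expected C5-C9 to be well developed at the saddle point, and it expected O7-C3 to trail. It expected the carbon-carbon distance to be clearly shorter than the carbon-oxygen distance. The forecaster reasoned that a strong orbital match would offset the lost cross-conjugation of the ring, and it expected a low barrier. It pictured a central saddle point, with both bonds still long and the carbon-carbon bond developed.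

I check each item in turn. The path has a single stage. I go to the saddle point. C5-C9 is my opening question. The optimised structure has a C5-C9 distance of 2.13 Å at the transition state. The forecast of 2.18 Å for C5-C9 was 0.05 Å too long, which counts as a hit. O7-C3 is next. In the same structure I find an O7-C3 distance of 2.34 Å. The forecast of 2.40 Å for O7-C3 was 0.06 Å too long, which counts as a hit. I take the product end for scale. There stand a C5-C9 distance of 1.52 Å at the product end of the path and an O7-C3 distance of 1.46 Å.

Now I need energies. Unless something else is named, an energy here is an electronic energy at B3LYP-D3(BJ)/def2-TZVP on geometries from B3LYP-D3(BJ)/def2-SVP in the gas phase and a barrier is counted from the complex of the two partners. I begin with the frontier orbitals of the two partners. The calculation places the HOMO of partner A at -7.5 eV at B3LYP-D3(BJ)/def2-SVP and the LUMO of partner B at -4.1 eV at B3LYP-D3(BJ)/def2-SVP. For the other pairing it places the HOMO of partner B at -7.4 eV at B3LYP-D3(BJ)/def2-SVP and the LUMO of partner A at 0.3 eV at B3LYP-D3(BJ)/def2-SVP. The gap from the HOMO of partner A to the LUMO of partner B at B3LYP-D3(BJ)/def2-SVP, 3.5 eV, is smaller than the gap from the HOMO of partner B to the LUMO of partner A at B3LYP-D3(BJ)/def2-SVP, 7.7 eV.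

On to the height of the climb. The calculation gives a barrier that comes to 14.5 kcal/mol above the complex of the two partners, in electronic energy at B3LYP-D3(BJ)/def2-TZVP//B3LYP-D3(BJ)/def2-SVP in the gas phase. The blind forecast of 11.5 kcal/mol for the barrier in electronic energy above the complex of the two partners at B3LYP-D3(BJ)/def2-TZVP//B3LYP-D3(BJ)/def2-SVP in the gas phase was 3.0 kcal/mol too low. At the close of the step stands a -24.7 kcal/mol reaction energy between the minima at the two ends of the path, in electronic energy at B3LYP-D3(BJ)/def2-TZVP//B3LYP-D3(BJ)/def2-SVP in the gas phase.

My final question: how far have the bonds come? Bond orders are Wiberg bond orders in the IAO basis and charges are IAO charges, at B3LYP-D3(BJ)/def2-SVP. At the saddle point I read C5-C9 with a bond order of 0.33 at the transition state and O7-C3 with a bond order of 0.22. Among the bonds of the two partners I find C5-N6 with a bond order of 2.13, C9-C3 with a bond order of 1.52 and N6-O7 with a bond order of 1.44. Then the charge on each partner. Partner A has given up 0.06 e of charge at the transition state, and partner B has taken up 0.06 e of charge at the transition state. Now the progress of the forming bonds. C5-C9 stands at 34% of its change in bond order at the transition state, and O7-C3 stands at 24% of its change in bond order. The two forming bonds have made 29% of their change in bond order on average, and the structure has a synchronicity of 0.82 at the transition state. That leaves the look of the saddle point: the blind forecast that the transition state would be central does not hold: the saddle point is early. B3LYP-D3(BJ)/def2-TZVP puts this step's reaction energy too high: on the same geometries ωB97M-V/def2-TZVP gives -35.0 kcal/mol.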